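`FC/[C:4](=[O+:7]/[O-:1])[CH2:3]F`

H3-O1 and H3-C3 are the two bonds that have to be made and broken in `FC/[C:4](=[O+:7]/[O-:1])[CH2:3]F>>FC/[C:4]([O:7][OH:1])=[CH:3]\F`. The step drawn here, read from left to right, is a 1,4-shift of a hydrogen from the syn alkyl group of a carbonyl oxide to its end oxygen. The reactant is a neutral carbonyl oxide with two fluoromethyl groups on carbon C4. C4 carries a double bond to O7, which bears the formal positive charge, and O7 is joined to O1, which bears the formal negative charge. One fluoromethyl group is the reacting one: its carbon C3 holds one fluorine, the migrating hydrogen H3 and a further hydrogen. H3-O1 forms and H3-C3 breaks. C3-C4 rises to a double bond and C4-O7 drops to a single bond. The product is a neutral hydroperoxide: O1 now bears the former H3, C3 keeps one fluorine and one hydrogen on its new double bond to C4, and the formal charges are gone. In this class one molecule passes through the saddle point; its barriers here are measured from the reactant at its lowest located minimum, at B3LYP-D3(BJ)/def2-SVP, gas phase, on that level's own geometries and harmonic frequencies. Vibrations keep half a quantum each even at absolute zero: the zero-point energy; its change on the way to the saddle point goes into the barrier. In electronic energy the barrier is 16.7 kcal/mol, with zero-point energy 13.9 kcal/mol: this step's correction comes to -2.8 kcal/mol. 52 of this class's steps give a median correction of -2.7 kcal/mol; their middle four fifths span -3.1 kcal/mol to -2.4 kcal/mol; the step told here lies inside that range. To estimate a further step of this class, take 2.7 kcal/mol off its electronic barrier and expect to be within 0.4 kcal/mol, as for at least four in five counted steps. What the median correction gives here, 14.0 kcal/mol, misses the computed 13.9 kcal/mol by 0.1 kcal/mol: inside the margin.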